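`C/[N:2]=[N+:6](/C)[O-:1].CO[C:4]#[CH:7]`

Student: When people quote "the barrier" of this reaction, which number do they actually mean?

Tutor: Let us start with the bonds. Two new bonds form, N2-C4 and O1-C7. N2-N6 drops to a single bond, and C4-C7 drops to a double bond. The two partners are `C/[N:2]=[N+:6](/C)[O-:1]`, where N6 bears a formal positive charge and carries O1 with a formal negative charge, and `[CH:7]#[C:4]OC`, where a triple bond joins C4 and C7 and the methoxy group stands on C4. Each of N2 and N6 carries a methyl group. The product is `CO[C:4]1=[CH:7][O:1][N:6](C)[N:2]1C`, with a five-membered ring running through C4, C7, O1, N6 and N2. At the transition state the reacting atoms form a ring of five atoms. How high does that saddle point lie above the two partners? And does one and the same saddle point keep its height when we change the kind of energy, or the method that supplies the energy?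

We need a convention before any number makes sense. For what follows, the level is ωB97M-V/def2-TZVP//B3LYP-D3(BJ)/def2-SVP in the gas phase and the energies are given in electronic energy, unless something else is named; a barrier is counted from the separated molecules. On that footing the calculation gives a barrier in electronic energy above the separated molecules at ωB97M-V/def2-TZVP//B3LYP-D3(BJ)/def2-SVP in the gas phase that comes to 29.2 kcal/mol.

Now walk through the kinds of energy, one at a time. Counting the zero-point energy, we arrive at a barrier in electronic energy with zero-point energy above the separated molecules at ωB97M-V/def2-TZVP//B3LYP-D3(BJ)/def2-SVP in the gas phase that comes to 30.3 kcal/mol. Seen as a shift, going from electronic energy to electronic energy with zero-point energy at B3LYP-D3(BJ)/def2-SVP in the gas phase raises the barrier, counted from the separated molecules, by 1.1 kcal/mol.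

The enthalpy of activation is the heat content of the saddle point minus that of the separated molecules, with zero-point and thermal motion counted in. For our step that makes a barrier in enthalpy above the separated molecules at ωB97M-V/def2-TZVP//B3LYP-D3(BJ)/def2-SVP in the gas phase that comes to 29.5 kcal/mol. As a shift, going from electronic energy to enthalpy at B3LYP-D3(BJ)/def2-SVP in the gas phase moves the barrier, counted from the separated molecules, by 0.3 kcal/mol, which counts as about the same.

The free energy is the next stop, and here we meet a barrier in free energy (harmonic, 1 atm) above the separated molecules at ωB97M-V/def2-TZVP//B3LYP-D3(BJ)/def2-SVP in the gas phase that comes to 43.1 kcal/mol. Its shift is stated the same way: going from electronic energy to free energy (harmonic, 1 atm) at B3LYP-D3(BJ)/def2-SVP in the gas phase raises the barrier, counted from the separated molecules, by 13.9 kcal/mol. The treatment of the low modes comes next, with a barrier in free energy (low modes after Grimme, 1 atm) above the separated molecules at ωB97M-V/def2-TZVP//B3LYP-D3(BJ)/def2-SVP in the gas phase that comes to 43.2 kcal/mol. Then comes the standard state, which brings a barrier in free energy (harmonic, 1 M) above the separated molecules at ωB97M-V/def2-TZVP//B3LYP-D3(BJ)/def2-SVP in the gas phase that comes to 41.2 kcal/mol. With both choices made, the low modes after Grimme and the new standard state, the calculation arrives at a barrier in free energy (low modes after Grimme, 1 M) above the separated molecules at ωB97M-V/def2-TZVP//B3LYP-D3(BJ)/def2-SVP in the gas phase that comes to 41.3 kcal/mol. For that last kind, going from electronic energy to free energy (low modes after Grimme, 1 M) at B3LYP-D3(BJ)/def2-SVP in the gas phase raises the barrier, counted from the separated molecules, by 12.2 kcal/mol.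

One question remains, the method itself, and for this we return to the bare electronic energy. The barrier in electronic energy above the separated molecules in the gas phase, always with the saddle point and the minima on both sides as optimised at B3LYP-D3(BJ)/def2-SVP, comes to 22.6 kcal/mol at B3LYP-D3(BJ)/def2-SVP, 28.3 kcal/mol at B3LYP/6-31G(d), 24.4 kcal/mol at M06-2X/6-31G(d), 26.6 kcal/mol at PBE0-D3(BJ)/def2-TZVP and 29.2 kcal/mol at ωB97M-V/def2-TZVP. Each of these can also be set against the level of the geometries. For the first of them, in electronic energy in the gas phase, the change from B3LYP-D3(BJ)/def2-SVP to B3LYP/6-31G(d)//B3LYP-D3(BJ)/def2-SVP raises the barrier, counted from the separated molecules, by 5.7 kcal/mol. For the second, in electronic energy in the gas phase, the change from B3LYP-D3(BJ)/def2-SVP to M06-2X/6-31G(d)//B3LYP-D3(BJ)/def2-SVP raises the barrier, counted from the separated molecules, by 1.8 kcal/mol. For the third, in electronic energy in the gas phase, the change from B3LYP-D3(BJ)/def2-SVP to PBE0-D3(BJ)/def2-TZVP//B3LYP-D3(BJ)/def2-SVP raises the barrier, counted from the separated molecules, by 4.0 kcal/mol.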